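`[CH:1]#[N+:2][CH2-:3].COC[C:7]#[CH:8]>>COC[C:7]1=[CH:8][CH2:3][N:2]=[CH:1]1`

`[CH:1]#[N+:2][CH2-:3].C[Si](C)(C)C[C:7]#[CH:8]>>C[Si](C)(C)C[C:7]1=[CH:8][CH2:3][N:2]=[CH:1]1`

As drawn, from left to right, either reaction is a 1,3-dipolar cycloaddition of a nitrile ylide to an alkyne.

The single change between the two structures is the group on C7: the methoxymethyl member carries a methoxymethyl group there, the (trimethylsilyl)methyl member a (trimethylsilyl)methyl group. In the methoxymethyl member a methylene links C7 to the oxygen of a methoxy group; in the (trimethylsilyl)methyl member a methylene links C7 to a silicon bearing three methyl groups. C7 is one of the two alkyne carbons and takes on a new bond in the reaction, so the changed group sits directly on a reacting atom. The other alkyne carbon, C8, is a terminal carbon with one hydrogen. The partner is the same nitrile ylide in both reactions, a chain of three heavy atoms: C1 carries one hydrogen and is triple-bonded to N2, N2 has a formal positive charge, and C3, a methylene, has a formal negative charge. Two bonds form in each reaction: C1-C7 and C3-C8. No bond breaks outright. C7-C8, a triple bond in the alkyne, is a double bond in the product, and the carbon-nitrogen triple bond at C1 is a double bond there as well. Each product is a neutral five-membered ring made up of C1, N2, C3, C8 and C7.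

A barrier means, for both members, the height above the separated molecules; the numbers compared are electronic energies in the gas phase; the energies at both levels rest on the geometries optimised at B3LYP-D3(BJ)/def2-SVP; at 1.0 kcal/mol or less a gap counts as too close to call. At B3LYP/def2-SVP, the methoxymethyl member has a barrier of 9.5 kcal/mol and the (trimethylsilyl)methyl member one of 14.1 kcal/mol; the gap is 4.6 kcal/mol, and the lower barrier is the methoxymethyl member's. At B3LYP-D3(BJ)/def2-SVP the calculation gives 4.7 kcal/mol for the methoxymethyl member and 7.8 kcal/mol for the (trimethylsilyl)methyl member; the gap is 3.1 kcal/mol, and the lower barrier is the methoxymethyl member's. Going from B3LYP/def2-SVP to B3LYP-D3(BJ)/def2-SVP, the barrier of the methoxymethyl member moves by -4.8 kcal/mol, that of the (trimethylsilyl)methyl member by -6.3 kcal/mol; taken as the (trimethylsilyl)methyl member's barrier less the methoxymethyl member's, the gap is +4.6 kcal/mol at B3LYP/def2-SVP and +3.1 kcal/mol at B3LYP-D3(BJ)/def2-SVP, a move of 1.5 kcal/mol. Taking the counted pairs of the class together, 242 pairs of 245 reactions, barriers move by 5.9 kcal/mol in the median, gaps by 0.7 kcal/mol, each taken without its sign; in eight of ten pairs the gap moves by 2.1 kcal/mol at most; of the 137 pairs with a called gap at B3LYP/def2-SVP the order is the same at B3LYP-D3(BJ)/def2-SVP for 104, the other way round for 15 and too close to call for 18; the class's count takes in this pair too. Turning to a further pair of the class, the gap at B3LYP-D3(BJ)/def2-SVP is estimated as the gap at B3LYP/def2-SVP, plus or minus 2.1 kcal/mol in eight cases of ten; a barrier by itself moves by 5.9 kcal/mol in the median, at least twice as far as a gap (0.7 kcal/mol); the 2.1 kcal/mol comes from the spread of the gaps' moves and says nothing of the error of either level. Here the gap moves by 1.5 kcal/mol, which is within the allowance of 2.1 kcal/mol; and the order stands: the lower barrier is the methoxymethyl member's at B3LYP/def2-SVP and at B3LYP-D3(BJ)/def2-SVP.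

How often such an estimate holds was counted on some computed cases of the class; for further cases it may hold less often.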